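The bonds to be made and broken stand in the atom labels of the drawing: `CC(C)[C:6]#[N+:1][O-:8].C[C:2](C=O)=[CH2:4]>>CC(C)[C:6]1=[N:1][O:8][CH2:4][C@@:2]1(C)C=O`. As drawn, from left to right, this step is a 1,3-dipolar cycloaddition of a nitrile oxide to an alkene. C6-C2 and O8-C4 are the two bonds that form, and none is drawn as breaking outright. In the molecule on the left, C6 carries an isopropyl group and is triple-bonded to N1, which has a formal positive charge; N1 is joined to O8, which has a formal negative charge. In the molecule on the right, C2 carries a methyl group and a formyl group, and C4 is the methylene end of the double bond. C2-C4 drops to a single bond. C6-N1 is drawn double in the product, and neither N1 nor O8 has a formal charge there. In the product, C6, N1, O8, C4 and C2 make up a ring of five atoms. C2 has four different groups on it, a methyl, a formyl, C4 and C6, and the drawing gives it one definite hand. The structures are the gas-phase ones throughout, and a solvent model is laid on them in single-point calculations; barriers are told in electronic energy, at B3LYP-D3(BJ)/def2-SVP; every barrier is taken from the separated molecules. For this step a barrier of 6.2 kcal/mol in the gas phase stands beside one of 7.5 kcal/mol in a conductor-like polarizable continuum model of toluene: a change of +1.3 kcal/mol. Among the steps counted for the class, 1,540 in all, a median shift of +0.9 kcal/mol is found, and a span of +0.5 kcal/mol to +1.5 kcal/mol for eight of ten; this step belongs to those counted and lies within that span. If a further step of this class is in question, the barrier in the conductor-like model of toluene is estimated as the one in the gas phase plus 0.9 kcal/mol, the margin being 0.6 kcal/mol, the span's greatest distance from the median; such a margin leaves the continuum model's own error aside; with 0.6 kcal/mol of margin on 0.9 kcal/mol, eight cases of ten share the sign of the shift, while its size runs from +0.5 kcal/mol to +1.5 kcal/mol. This step's barrier by the rule is 6.2 kcal/mol plus 0.9 kcal/mol, which is 7.1 kcal/mol; the barrier computed in the conductor-like model of toluene is 7.5 kcal/mol; the gap, 0.4 kcal/mol, lies inside the margin; the barrier in the gas phase, left as it is, lies 1.3 kcal/mol from the value computed in the conductor-like model of toluene.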